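Here is the problem as it is set. We have the step `NC(=O)/[C:2](=[N:4]/[CH3:8])[NH2:9]>>[H]/[N:9]=[C:2](\C(N)=O)[N:4]=[CH2:8].[H][H]`, in which one molecule gives up two hydrogen atoms as dihydrogen. How high is the barrier above the reactant, and is the transition state early, central or late? The data set of Grambow, Pattanaik and Green reports no path followed down from this saddle point; it checked that the motion of the imaginary mode fits the bonds that change. The saddle point and the energies at B97-D3/def2-mSVP are the set's: electronic energies with zero-point energy in the gas phase, each side as the set optimised it, the molecules of a side together as one complex. Ours, at B3LYP-D3(BJ)/def2-SVP on the set's geometries, are the bond orders (Wiberg, IAO basis), the IAO charges and any energy named at that level.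

We begin with the structures. In the reactant `NC(=O)/[C:2](=[N:4]/[CH3:8])[NH2:9]`, H8 sits on the methyl carbon C8 and H9 sits on the amino nitrogen N9. Between the reactant and the products, C8-H8 breaks, N9-H9 breaks and H8-H9 forms. In the drawn structures C8-N4 rises to a double bond, N4-C2 drops to a single bond and C2-N9 rises to a double bond. The reacting atoms H8, C8, N4, C2, N9 and H9 form a ring of six atoms at the transition state.

Now, what would one say with the structures alone? The forecaster reasoned that H9 on nitrogen is protic and that H8 would leave carbon as a hydride. It thought that this polarity should make the six-membered arrangement easier than a four-centre loss of dihydrogen. The forecaster judged that breaking a strong bond from carbon to hydrogen would be costly all the same, and it expected the functional and the zero-point correction to take something off the barrier. It expected both breaking bonds to be stretched, with the hydride-like C8-H8 expected to be the more stretched of the two.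

We turn to the energies. The calculation finds a barrier of 49.3 kcal/mol above the reactant. On that height, the blind forecast of 74.0 kcal/mol for the barrier lies 24.7 kcal/mol over the calculated value. The two sides differ by a 30.2 kcal/mol reaction energy, and the way back has a 19.1 kcal/mol reverse barrier above the products' complex.

How far have the three bonds come at the saddle point? The optimised structure has 0.89 Å for H8-H9 and 1.75 Å for C8-H8 and 1.49 Å for N9-H9 at the transition state. The forecast of 1.55 Å for C8-H8 is 0.20 Å shorter than the calculated value. For the bond from nitrogen to hydrogen, the forecast of 1.38 Å for N9-H9 is 0.11 Å shorter than the calculated value and counts as a hit. In bond orders, on average the three forming and breaking bonds stand at 65% of their change in bond order, and the transition state is late.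

The answer: a barrier of 49.3 kcal/mol above the reactant at B97-D3/def2-mSVP; a late transition state.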